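`N#Cc1ccc([C:4]2=[CH:7][CH:3]=[CH:5][CH2:6][S:1]2)cc1`

Which groups sit on the atoms that will react? The ring holds one sulfur, S1, bonded to C4 and to the methylene carbon C6. C4 also carries a benzene ring, and the cyano group stands para to C4 on that ring. C6 is bonded to C5, and C4 is double-bonded to C7.

The reaction as drawn is `N#Cc1ccc([C:4]2=[CH:7][CH:3]=[CH:5][CH2:6][S:1]2)cc1>>N#Cc1ccc([C:4](/[CH:7]=[CH:3]\[CH:5]=[CH2:6])=[S:1])cc1`.

The step drawn here, read from left to right, is a six-electron ring opening of a 2H-thiopyran, in which the bond from sulfur to the saturated ring carbon breaks, to an open-chain thiocarbonyl compound with a cis middle double bond.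

Which bonds change? As drawn, S1-C6 breaks. S1-C4 rises to a double bond, C6-C5 rises to a double bond and C3-C7 rises to a double bond. C5-C3 drops to a single bond and C7-C4 drops to a single bond.

What might one foresee from these structures? The forecaster reasoned that the long and weak S1-C6 bond should keep the barrier down. It also expected the aryl group on C4 to help the developing thiocarbonyl through conjugation. The cyano group should have only a slight effect on the barrier. Carbon-sulfur pi bonds were thought to be weak, so the open form was expected to lie above the ring. The forecaster judged that aryl conjugation and the dienyl chain should offset this in part.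

How high is the barrier? Unless something else is named, an energy here is an electronic energy at ωB97M-V/def2-TZVP on geometries from B3LYP-D3(BJ)/def2-SVP in the gas phase and a barrier is counted from the reactant at its lowest located minimum. The saddle point stands at a 34.1 kcal/mol barrier in electronic energy above the reactant at its lowest located minimum at ωB97M-V/def2-TZVP//B3LYP-D3(BJ)/def2-SVP in the gas phase. The blind forecast of 28.0 kcal/mol for the barrier in electronic energy above the reactant at its lowest located minimum at ωB97M-V/def2-TZVP//B3LYP-D3(BJ)/def2-SVP in the gas phase proved 6.1 kcal/mol too low.

What happens when the kind of energy changes? With zero-point energy the calculation shows a 32.7 kcal/mol barrier in electronic energy with zero-point energy above the reactant at its lowest located minimum at ωB97M-V/def2-TZVP//B3LYP-D3(BJ)/def2-SVP in the gas phase. Enthalpy comes out as a 32.7 kcal/mol barrier in enthalpy above the reactant at its lowest located minimum at ωB97M-V/def2-TZVP//B3LYP-D3(BJ)/def2-SVP in the gas phase. The harmonic treatment of free energy brings a 32.5 kcal/mol barrier in free energy (harmonic, 1 atm) above the reactant at its lowest located minimum at ωB97M-V/def2-TZVP//B3LYP-D3(BJ)/def2-SVP in the gas phase. Treating the low modes after Grimme yields a 32.6 kcal/mol barrier in free energy (low modes after Grimme, 1 atm) above the reactant at its lowest located minimum at ωB97M-V/def2-TZVP//B3LYP-D3(BJ)/def2-SVP in the gas phase.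

Which standard state applies? The standard state of a free energy names the pressure or concentration to which every species is referred, and for a dissolved species that is a fixed concentration. The harmonic value on this footing is a 32.5 kcal/mol barrier in free energy (harmonic, 1 M) above the reactant at its lowest located minimum at ωB97M-V/def2-TZVP//B3LYP-D3(BJ)/def2-SVP in the gas phase. Its partner with the Grimme low modes is a 32.6 kcal/mol barrier in free energy (low modes after Grimme, 1 M) above the reactant at its lowest located minimum at ωB97M-V/def2-TZVP//B3LYP-D3(BJ)/def2-SVP in the gas phase.

From where is the count made? The minimum at the reactant end of the path is a starting point of its own. Counted from there, the saddle point has a 34.1 kcal/mol barrier in electronic energy above the minimum at the reactant end of the path at ωB97M-V/def2-TZVP//B3LYP-D3(BJ)/def2-SVP in the gas phase.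

Where does the step lead? The opening ends with a 21.5 kcal/mol reaction energy in electronic energy between the reactant and the product, each at its lowest located minimum at ωB97M-V/def2-TZVP//B3LYP-D3(BJ)/def2-SVP in the gas phase. The blind forecast of 10.0 kcal/mol for the reaction energy in electronic energy between the reactant and the product, each at its lowest located minimum at ωB97M-V/def2-TZVP//B3LYP-D3(BJ)/def2-SVP in the gas phase proved 11.5 kcal/mol too low. The path itself has a 26.8 kcal/mol reaction energy in electronic energy between the minima at the two ends of the path at ωB97M-V/def2-TZVP//B3LYP-D3(BJ)/def2-SVP in the gas phase. The same path also carries a 21.8 kcal/mol reaction energy in electronic energy between the minima at the two ends of the path at B3LYP-D3(BJ)/def2-SVP in the gas phase.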